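Student: For `c1c(ccc(c1)-[c:9]1[n:4][n:3][c:7]([n:1][n:2]1)C)C(=O)NC[C@]12[C@@H]3[C@H]4C5[C@@H]([C@H]2[C@H]35)[C@@H]14.C1C[C@@H]2[CH:10]=[CH:8][C@H]1C2>>[N:1]1[C@@:7]2(C)[C@@H:10]3[C@H]4CC[C@@H]([C@@H:8]3[C@:9]([N:2]=1)(c1ccc(cc1)C(=O)NC[C@]13[C@H]5[C@@H]6C7[C@@H]([C@@H]63)[C@@H]1[C@@H]57)[N:4]=[N:3]2)C4`, what is the barrier, and how long are the forming bonds at the saddle point?

Tutor: The forecaster thought of the tetrazine ring as electron-poor and of the alkene of the norbornene as the electron-rich partner. The forecaster had the structures, the changing bonds, the method and the questions, but no number.

Let us read the drawing together before going on. Read left to right, the step is a cycloaddition of an alkene to a tetrazine, as far as the bicycle that still holds nitrogen. Two bonds form, C9-C8 and C7-C10. C8-C10 turns into a single bond. N3-N4 and N2-N1 rise to double bonds. In the substrate, C7 carries the methyl group and C9 carries the aryl group with its amide.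

Now the reasoning on the barrier. The forecaster reasoned that the tetrazine should have a low-lying acceptor orbital with large coefficients on its ring carbons. It reasoned that this orbital would keep the barrier down. The forecaster judged that the methyl group would donate slightly and that the aryl group would activate the ring only mildly. It reasoned that the partners would give up some of their mutual attraction at the saddle point, and that this should add to the barrier.

The forming bonds came next. The forecaster reasoned that a strongly exothermic step should have both forming bonds long at the transition state. The forecaster reasoned that the unsymmetrical substitution should make the two bonds differ slightly. It reasoned that C7 should be easier to approach and pyramidalise because of its small methyl group. It reasoned that the aryl group on C9 would be larger, and that its conjugation with the ring would be lost as C9 left planarity. The forecaster expected C7-C10 to be the shorter of the two forming bonds.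

Student: And what does the calculation say?

Tutor: Let me first say where its numbers come from. Both geometries and energies were obtained with OrbMol v2, a neural network potential. The potential stands in for ωB97M-V/def2-TZVPD. A small network taught on related steps at the potential's target DFT level corrected both geometries and energies. Barriers are counted from the two partners' complex, as gas-phase electronic energy.

Take the energy first. For this step the calculation shows a barrier of 14.6 kcal/mol. The blind guess of 14.0 kcal/mol for the barrier proved 0.6 kcal/mol too low. The step as drawn has a -21.9 kcal/mol reaction energy, from the first minimum to the last. One arrangement and conformer of the partners was followed, and a lower one is not ruled out.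

Student: What does the transition state look like?

Tutor: We can go through it bond by bond. GFN2-xTB supplied both the charges and the Wiberg bond orders. As for the charge on each partner, the substrate has taken up electron density at the saddle point, and the norbornene has given up electron density at the saddle point. Inside the alkene unit the structure has a bond order of 1.52 for C8-C10 at the saddle. The two ring bonds at C9 show a bond order of 1.26 for N4-C9 and a bond order of 1.22 for C9-N2. Around C7 the ring bonds show a bond order of 1.25 for C7-N3 and a bond order of 1.22 for C7-N1. Between the nitrogen atoms the structure has a bond order of 1.51 for N3-N4 and a bond order of 1.56 for N2-N1. The new bonds themselves show a bond order of 0.26 for C9-C8 and a bond order of 0.29 for C7-C10.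

Distances remain. In the product the new bonds stand at a C9-C8 distance of 1.56 Å at the path's end and a C7-C10 distance of 1.55 Å at the end of the path. The saddle point has C9-C8 at 2.20 Å. The guess of 2.29 Å for C9-C8 proved 0.09 Å too long. C7-C10 at the saddle point, 2.15 Å, is shorter than C9-C8, 2.20 Å. The blind forecast of 2.20 Å for C7-C10 at the saddle point came out 0.05 Å too long.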